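Which bonds have to be made and broken here, and between which named atoms? Read them off `FC(F)(F)C[C:8]#[CH:3].C[S:6][OH:4]>>C[S@:6](/[CH:3]=[CH:8]/CC(F)(F)F)=[O:4]`: C8-H4 and C3-S6 form, and O4-H4 breaks. As drawn, from left to right, this step is a syn addition of a sulfenic acid to an alkyne over five centres, giving the vinyl sulfoxide.

What are you looking at on the left? The first molecule, `[CH:3]#[C:8]CC(F)(F)F`, is an alkyne with a triple bond between C3 and C8. C3 is the end of the chain and carries one hydrogen of its own. C8 carries a methylene group, and that methylene group carries a trifluoromethyl group. The other molecule, `C[S:6][OH:4]`, is the sulfenic acid: S6 carries a methyl group and O4, and O4 carries H4.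

And what does each reacting atom bear on the right, in `C[S@@:6](=[O:4])/[CH:3]=[CH:8]/CC(F)(F)F`? C3 now bears S6 beside its own hydrogen, and C8 bears the former H4 beside the methylene group. C8-C3 is now drawn as a double bond, and S6 is a sulfoxide sulfur with a double bond drawn to O4. As drawn, S6 and the methylene group stand trans across the new carbon-carbon double bond.

In this class two molecules meet at the saddle point; its barriers here are measured from the separated molecules, at B3LYP-D3(BJ)/def2-SVP, on that level's own geometries and harmonic frequencies, each gas ideal at 1 atm, 298.15 K. A Gibbs free energy of activation adds to the electronic barrier the changes in zero-point energy, thermal enthalpy and, times minus the temperature, entropy. The correction of +10.9 kcal/mol carries this step's electronic barrier, 7.8 kcal/mol, to the barrier in free energy, 18.7 kcal/mol. The entropy term alone comes to +12.4 kcal/mol: at the saddle point two molecules move as one unit, and free motion has turned into vibration. Over 338 counted steps of the class: a median correction of +10.7 kcal/mol, +9.4 kcal/mol to +12.2 kcal/mol for four in five; this step's correction lies inside that range. To estimate a further step of this class, add 10.7 kcal/mol to its electronic barrier and expect to be within 1.5 kcal/mol, as for at least four in five counted steps. Here: 18.5 kcal/mol by the sum, 18.7 kcal/mol by the calculation: 0.2 kcal/mol apart, inside the margin.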